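The ring of atoms in which the bonds change has five members at the saddle point of this reaction: `CC(=O)[CH:5]=[N+:2]=[N-:8].C[C:9](C1CC1)=[S:7]>>CC(=O)[C@H:5]1[N:2]=[N:8][C@:9](C)(C2CC2)[S:7]1`. The step drawn here, read from left to right, is a 1,3-dipolar cycloaddition of a diazo compound to a thiocarbonyl group. The diazo compound `CC(=O)[CH:5]=[N+:2]=[N-:8]` holds the chain C5, N2, N8: C5 bears an acetyl group and one hydrogen, N2 is drawn with a positive formal charge, and the terminal nitrogen N8 with a negative one. Its partner `C[C:9](=[S:7])C1CC1` has a double bond between C9 and S7, and C9 bears a methyl group and a cyclopropyl group. Two bonds form: C5-S7 joins the diazo carbon to the sulfur, and N8-C9 joins the terminal nitrogen to the thiocarbonyl carbon. C5-N2 drops to a single bond, and S7-C9 drops to a single bond. At the saddle point the carbonyl group on C5 is s-cis, its oxygen on the same side of its bond to C5 as the double bond C5-N2. In the product `CC(=O)[C@H:5]1[N:2]=[N:8][C@:9](C)(C2CC2)[S:7]1`, a new ring holds S7 between C5 and C9, and the formal charges are gone; C5 now bears S7 beside its acetyl group, and C9 bears N8 and S7 beside its methyl and cyclopropyl groups. Both barriers count from the separated molecules, at B3LYP-D3(BJ)/def2-SVP, with geometries and harmonic frequencies of that level, as ideal gases at 298.15 K and 1 atm each; in this class two molecules meet at the saddle point. The Gibbs free energy of activation is the electronic barrier plus the changes in zero-point energy and thermal enthalpy, plus the entropy term, which is minus the temperature times the change in entropy. This step's barrier is 8.0 kcal/mol in electronic energy and 22.5 kcal/mol in free energy: a correction of +14.5 kcal/mol. +13.9 kcal/mol is the entropy term by itself: where two molecules moved and turned freely, one unit does so at the saddle point, and the rest has become vibration. 44 steps of the class are counted: their median correction is +14.4 kcal/mol, and four of five run from +13.7 kcal/mol to +14.9 kcal/mol; this step's correction lies inside that range. A margin of 0.7 kcal/mol around the electronic barrier plus 14.4 kcal/mol took in at least four in five of these steps: keep it for a further step. On this step the rule predicts 22.4 kcal/mol, the calculation finds 22.5 kcal/mol, 0.1 kcal/mol away, inside the margin.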